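Question: the chlorinated four-membered ring ketone below opens to a ketene by two rival paths, one ending in an E-alkene and one in a Z-alkene; what barrier does each path have, and what do the two transition states show side by side?

Both paths begin from the same ring skeleton, drawn as `O=[C:1]1[CH:7]=[C:8](C2OCCO2)[C@@H:2]1Cl` for the E-alkene path and as `O=[C:1]1[CH:7]=[C:8](C2OCCO2)[C@H:2]1Cl` for the Z-alkene path; the two drawings are mirror images, differing in the configuration at the carbon that bears the chlorine, but either enantiomer can take either path. The ring is four-membered and holds one ketone carbon, one ring double bond and one carbon with hydrogen and chlorine. With labels, the ring runs C1, C7, C8, C2: C1 is the carbonyl carbon, C2 bears the chlorine, and C8 bears the dioxolane ring. The two reactions are `O=[C:1]1[CH:7]=[C:8](C2OCCO2)[C@@H:2]1Cl>>O=[C:1]=[CH:7]/[C:8](C1OCCO1)=[CH:2]\Cl` and `O=[C:1]1[CH:7]=[C:8](C2OCCO2)[C@H:2]1Cl>>O=[C:1]=[CH:7]/[C:8](C1OCCO1)=[CH:2]/Cl`.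

The bonds that change are the same on both paths. C1-C2 breaks, C1-C7 rises to a double bond, C8-C2 rises to a double bond and C7-C8 drops to a single bond. The ketene then stands at C1 and C7, and the new alkene at C8 and C2, with the chlorine still on C2 and the dioxolane ring still on C8. What differs is the name of that new alkene: `O=C=C/C(=C\Cl)C1OCCO1` is the E-alkene and `O=C=C/C(=C/Cl)C1OCCO1` the Z-alkene.

Progress along each path can be read from the bond that breaks, and bond orders are Wiberg bond orders in the IAO basis, at B3LYP-D3(BJ)/def2-SVP. Three questions stand open. How far has C1-C2 come at each transition state? How high is each barrier? And how do the two ring-opened products compare in energy?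

Follow the path to the E-alkene up to its saddle point and look at the bond that breaks: C1-C2 has made 59% of its change in bond order at the E-alkene transition state. For the same bond on the other path, C1-C2 has made 56% of its change in bond order at the Z-alkene transition state.

Next come the heights of the two saddle points. Energies are given in electronic energy at ωB97M-V/def2-TZVP//B3LYP-D3(BJ)/def2-SVP in the gas phase, unless something else is named, and a barrier is counted from the reactant at its lowest located minimum. The path taken up first shows a 32.5 kcal/mol barrier in electronic energy above the reactant at its lowest located minimum at B3LYP-D3(BJ)/def2-SVP in the gas phase on the E-alkene path. The other path shows a 23.1 kcal/mol barrier in electronic energy above the reactant at its lowest located minimum at B3LYP-D3(BJ)/def2-SVP in the gas phase on the Z-alkene path.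

For the verdict, the calculation states that the Z-alkene path is favoured over the E-alkene path, of the paths computed. Set side by side, going from the Z-alkene path to the E-alkene path raises the barrier in electronic energy above the reactant at its lowest located minimum at ωB97M-V/def2-TZVP//B3LYP-D3(BJ)/def2-SVP in the gas phase by 8.8 kcal/mol, from 25.5 kcal/mol to 34.3 kcal/mol.

What then stands apart at the two saddle points? As to the place on the path, the transition state is central in both paths. As to the breaking bond, the share of its change in bond order that C1-C2 has made at the Z-alkene transition state, 56%, and that at the E-alkene transition state, 59%, are about the same.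

The last question turns to the ring-opened products: the reaction energy in electronic energy between the separate, relaxed molecules of the two sides at ωB97M-V/def2-TZVP//B3LYP-D3(BJ)/def2-SVP in the gas phase on the E-alkene path, -6.0 kcal/mol, is lower than that on the Z-alkene path, -4.1 kcal/mol.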